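Student: In this aziridine, how does the ethyl group get from nitrogen onto the ring carbon, and where along the way does the ring open?

Tutor: Start with what the drawing shows. The reactant `C[CH2:8][N:6]1[CH2:5][C@H:4]1C` has a ring of three atoms: N6, the methylene carbon C5 and the stereocentre C4. C4 bears a methyl group. N6 bears an ethyl group, attached through its methylene carbon C8. The product `C[CH2:8][CH2:5]/[N:6]=[CH:4]/C` is an open chain. In it C8 is joined to C5, so the ethyl group and C5 now make up a propyl chain on N6, and N6 is doubly bonded to C4, which still carries its methyl group.

Now list the bonds. C8-C5 forms. C5-C4 breaks, and with it the ring is gone. C8-N6 breaks. N6-C4 rises to a double bond. In the transition state the reacting atoms form a ring of four atoms.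

What would one expect from the structures alone? A forecaster who saw no number reasoned that the ring bond C5-C4 should stretch before anything else. It reasoned that this opening would leave an open carbon-nitrogen-carbon fragment. Only then, the forecaster thought, would C8 swing from N6 across to C5. The forecaster therefore pictured a path in two stages, with ring opening expected at the start and the migration expected as the costly part. The highest point should then come during the migration, so the forecaster judged that the transition state would be late. For the barrier, the forecaster reasoned that it would combine the cost of opening the ring with the cost of a shift that should be hard to carry out smoothly.

Now let us walk the computed path. Two conventions come before any number. For bonding, the charges are IAO charges and the bond orders are of Wiberg's kind, in the IAO basis. For the energetics, energies are given in electronic energy at B3LYP-D3(BJ)/def2-SVP in the gas phase, unless something else is named, and a barrier is counted from the minimum at the reactant end of the path.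

Look at the migrating carbon C8 on the climb, and keep an eye on the ring bond beside it: at 26% of the stretch of the path in which the bonds change the electronic energy at B3LYP-D3(BJ)/def2-SVP in the gas phase is 94.3 kcal/mol above the minimum at the reactant end of the path, with C8-C5 at 1.93 Å (bond order 0.41), C5-C4 at 1.48 Å (0.95), C8-N6 at 1.89 Å (0.51). As for the top of the climb, the transition state lies at 31% of the stretch of the path in which the bonds change. On its character: the blind forecast that the transition state would be late does not hold: judged by how far the bond changes have come, the transition state is central.

How high is that top? The calculation finds a barrier in electronic energy above the minimum at the reactant end of the path at B3LYP-D3(BJ)/def2-SVP in the gas phase that comes to 95.5 kcal/mol. A single-point energy on the same geometry gives a barrier in electronic energy above the minimum at the reactant end of the path at ωB97M-V/def2-TZVP//B3LYP-D3(BJ)/def2-SVP in the gas phase that comes to 91.9 kcal/mol. Regarding the height, the blind forecast of 58.0 kcal/mol for the barrier in electronic energy above the minimum at the reactant end of the path at B3LYP-D3(BJ)/def2-SVP in the gas phase came out 37.5 kcal/mol too low.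

Next, which bond goes when? For the ring bond and the bond from nitrogen to the ethyl group, along the path C5-C4 lags behind C8-N6. The blind forecast that C5-C4 would change before C8-C5 along the path does not hold: along the path C8-C5 changes before C5-C4. And for the shape of the whole path, the forecast that the path would run in two stages does not hold: the path runs in one stage.

What remains is the ring bond itself, so look at the product end of the stretch, at the distance between C5 and C4 and at where C8 now sits: at 99% of the stretch of the path in which the bonds change the electronic energy at B3LYP-D3(BJ)/def2-SVP in the gas phase is 48.9 kcal/mol above the minimum at the reactant end of the path, with C8-C5 at 1.49 Å (bond order 1.00), C5-C4 at 2.02 Å (0.15), C8-N6 at 2.41 Å (0.03).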